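In `Fc1ccc([C:5]#[N+:9][O-:4])cc1.CS[C:2]#[CH:8]>>CS[c:2]1[c:5](-c2ccc(F)cc2)[n:9][o:4][cH:8]1`, the bonds to be made are C5-C2 and O4-C8. As drawn, from left to right, this step is a 1,3-dipolar cycloaddition of a nitrile oxide to an alkyne. One reactant, `[O-:4][N+:9]#[C:5]c1ccc(F)cc1`, has a chain of three atoms: C5, triple-bonded to N9, which bears a formal positive charge, and O4, singly bonded to N9 and bearing a formal negative charge. C5 also carries a benzene ring with a fluorine para to it. The other reactant, `[CH:8]#[C:2]SC`, is a terminal alkyne: C2 and C8 are joined by a triple bond, C2 carries a methylthio group through its sulfur, and C8 carries a hydrogen. The new C5-C2 bond joins the aryl-bearing carbon to the sulfur-bearing carbon, and the new O4-C8 bond joins the oxygen to the hydrogen-bearing end of the alkyne. In the product, `CS[c:2]1[cH:8][o:4][n:9][c:5]1-c1ccc(F)cc1`, C2, C5, N9, O4 and C8 make up a five-membered ring with no formal charges, and C5-N9 and C2-C8 are drawn as ring bonds in place of triple bonds. The fluorophenyl ring on C5 and the methylthio group on C2 stand on neighbouring ring atoms. The barriers told here are electronic energies, all at B3LYP-D3(BJ)/def2-SVP; every barrier is taken from the separated molecules; nothing was optimised in a solvent model: the gas-phase geometries are kept, and the energy in such a model is computed on them as they are. In the gas phase this step's barrier is 9.5 kcal/mol; in a conductor-like polarizable continuum model of acetonitrile it is 11.5 kcal/mol: the change of medium shifts the barrier by +2.0 kcal/mol. Across the 285 steps counted in this class, the barrier shifts by a median of +2.0 kcal/mol, in eight of ten steps by +1.1 kcal/mol to +2.9 kcal/mol; this step belongs to those counted and lies within that span. As for a further step of this class, the barrier in the gas phase plus 2.0 kcal/mol serves as the estimate of the one in the conductor-like model of acetonitrile, plus or minus 0.9 kcal/mol, the farthest that the span runs from its median; the margin tells how well the one medium's barrier can stand in for the other's, nothing on the continuum model's accuracy. For the step at hand, 9.5 kcal/mol plus 2.0 kcal/mol gives 11.5 kcal/mol, the very value computed in the conductor-like model of acetonitrile, to the tenth; with nothing added the gap would be 2.0 kcal/mol.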